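`[CH:4]#[N+:5][CH2-:7].c1cc([C:6]#[CH:8])co1>>c1cc([C:6]2=[CH:8][CH2:7][N:5]=[CH:4]2)co1`

`O=[N+]([O-])c1ccc([C:4]#[N+:5][CH2-:7])cc1.c1cc([C:6]#[CH:8])co1>>O=[N+]([O-])c1ccc([C:4]2=[N:5][CH2:7][CH:8]=[C:6]2c2ccoc2)cc1`

Taken from left to right as drawn, the one reaction is a 1,3-dipolar cycloaddition of a nitrile ylide to an alkyne and so is the other.

The hydrogen member and the 4-nitrophenyl member share one left-hand partner, the terminal alkyne `[CH:8]#[C:6]c1ccoc1`, in which C6 carries the furan ring and C8 carries a hydrogen atom. The other partner on the left-hand side of each reaction is a nitrile ylide, `[CH:4]#[N+:5][CH2-:7]` in the hydrogen member and `[CH2-:7][N+:5]#[C:4]c1ccc([N+](=O)[O-])cc1` in the 4-nitrophenyl member. Its chain of atoms is C4, N5, C7, with a carbon-nitrogen triple bond, a positive formal charge on N5, and a methylene end at C7 that bears a negative formal charge. The right-hand side of each reaction is one molecule with a new five-membered ring, `[CH:4]1=[N:5][CH2:7][CH:8]=[C:6]1c1ccoc1` in the hydrogen member and `O=[N+]([O-])c1ccc([C:4]2=[N:5][CH2:7][CH:8]=[C:6]2c2ccoc2)cc1` in the 4-nitrophenyl member. The ring runs C4, N5, C7, C8, C6 and closes back on C4. The right-hand side has two bonds that the left-hand side lacks: C4-C6 and C7-C8. What is gone is one bond of each triple bond: C6-C8 is a double bond on the right, the carbon-nitrogen link is a double bond as well, and both formal charges are gone. The one group that is changed stands on C4: a hydrogen atom in the hydrogen member, a 4-nitrophenyl group in the 4-nitrophenyl member. On both sides it sits directly on this atom, whose bonds change, and the nitro group lies further off, at the ring position opposite the bond to C4.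

Lower means more negative or less positive, and a lower member is named only where the two differ by more than 1.0 kcal/mol; the reaction energies compared come from the single level B3LYP-D3(BJ)/def2-SVP, for the gas phase; both reaction energies are defined alike: the difference between the separate, relaxed molecules of the two sides, with the left-hand side subtracted; the structures of reactants and products were optimised once, at B3LYP-D3(BJ)/def2-SVP, and their harmonic frequencies come from that level too; in the free energies the temperature is 298.15 K and each molecule is an ideal gas at 1 atm; a product that is one molecule has less free motion than the two reactants had, and only the free energy counts that loss of entropy. The hydrogen member has a reaction energy of -92.5 kcal/mol in electronic energy, the 4-nitrophenyl member one of -91.8 kcal/mol; neither is named as the lower, since 0.7 kcal/mol is too close to call. In free energy the reaction energy of the hydrogen member is -73.8 kcal/mol and that of the 4-nitrophenyl member -71.8 kcal/mol: the hydrogen member is lower in reaction energy by 2.0 kcal/mol. The difference, the 4-nitrophenyl member's reaction energy less the hydrogen member's, is what a formal exchange would cost or give: the 4-nitrophenyl member's reaction forwards together with the hydrogen member's backwards. From electronic energy to free energy, +18.7 kcal/mol is the shift of the hydrogen member's reaction energy and +20.0 kcal/mol that of the 4-nitrophenyl member's; the difference was +0.7 kcal/mol and becomes +2.0 kcal/mol: a change of 1.3 kcal/mol. In this class, where 175 pairs of 187 reactions are counted, by size, reaction energies shift by 19.3 kcal/mol in the median and differences change by 0.4 kcal/mol; eight in ten differences change by no more than 0.8 kcal/mol; a lower member can be named in electronic energy in 99 pairs: in free energy the same member is lower in 82, the other in none, and the call is too close in 17; this pair was itself counted. On a further pair from this class, take the difference in free energy to be its value in electronic energy: within 0.8 kcal/mol of that value eight times out of ten; the ranking is kept in 82 of 99 ranked pairs; one reaction energy alone shifts by 19.3 kcal/mol in the median, at least double the 0.4 kcal/mol of a difference; agreement between the two settings is counted; the accuracy of the harmonic treatment is a separate matter. The rule, applied to this pair, misses by 1.3 kcal/mol, outside the 0.8 kcal/mol allowed; no ranking can be given in electronic energy; in free energy the hydrogen member is the lower.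

How often such an estimate holds was counted on some computed cases of the class; for further cases it may hold less often.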